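Student: How does this diene rearrange through the boat path, and where along the way do the two single bonds trade places?

Start with what is drawn. The reactant is `C1CC1[C@@H:1]([CH2:6][CH:2]=[CH2:7])[CH:3]=[CH2:5]`. C1 is the carbon that carries the cyclopropyl ring. It also carries a vinyl group, C3 and C5, and an allyl chain that begins at the methylene C6 and runs on through C2 to the methylene end C7. The product is `C1CC1/[CH:1]=[CH:3]\[CH2:5][CH2:7][CH:2]=[CH2:6]`. Comparing the two drawings, C6-C1 breaks and C7-C5 forms. C1-C3 rises to a double bond and C3-C5 drops to a single bond. On the other side C2-C6 rises to a double bond and C7-C2 drops to a single bond. The six reacting carbons make up a ring of six atoms at the transition state, and its shape is a boat. Neither C5 nor C7 bears any group other than hydrogen.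

What would one expect from the drawings alone? A forecaster who saw only the structures expected six carbons to move through one cyclic transition state with no intermediate. The forecaster reasoned that the cyclopropyl group on C1 would stabilize radical character at an atom of the breaking bond. It reasoned that this should weaken that bond and make its breaking run ahead of the forming of the new one. The forecaster argued that nothing on the two free ends would encourage the new bond to form soon. The forecaster judged that breaking and making would be roughly balanced, so that the transition state should sit near the middle of the path. On the height, the forecaster thought that the eclipsed allyl fragments of a boat should cost energy, and that the cyclopropyl group would take some of that cost back.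

Now the path itself. Two conventions come before any number: by bond order is meant the Wiberg bond order in the IAO basis, and energies are given in electronic energy at B3LYP-D3(BJ)/def2-SVP in the gas phase, unless something else is named, and a barrier is counted from the minimum at the reactant end of the path.

Look at the top of the path and compare the two ends of the six-membered ring there: at 50% of the stretch of the path in which the bonds change the electronic energy at B3LYP-D3(BJ)/def2-SVP in the gas phase is 39.4 kcal/mol above the minimum at the reactant end of the path, with C7-C5 at 2.30 Å (bond order 0.35), C6-C1 at 2.27 Å (0.37). The climb to this point is a 39.4 kcal/mol barrier in electronic energy above the minimum at the reactant end of the path at B3LYP-D3(BJ)/def2-SVP in the gas phase. A second level on the same geometry gives a 47.4 kcal/mol barrier in electronic energy above the minimum at the reactant end of the path at ωB97M-V/def2-TZVP//B3LYP-D3(BJ)/def2-SVP in the gas phase. On the height, the blind forecast of 37.0 kcal/mol for the barrier in electronic energy above the minimum at the reactant end of the path at B3LYP-D3(BJ)/def2-SVP in the gas phase came out 2.4 kcal/mol too low.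

Where in the bond changes does this point stand? On that, the blind forecast that the transition state would be central holds: judged by how far the bond changes have come, the transition state is central.

Next, the sequence of the two single bonds. The calculation finds that C6-C1 is half changed at 41% of the stretch of the path in which the bonds change, whereas C7-C5 is half changed at 59% of that stretch. On the sequence, the blind forecast that C6-C1 would change before C7-C5 along the path holds: along the path C7-C5 lags behind C6-C1.

Then go on to the product end and look at the same two distances again: at 98% of the stretch of the path in which the bonds change the electronic energy at B3LYP-D3(BJ)/def2-SVP in the gas phase is 16.2 kcal/mol above the minimum at the reactant end of the path, with C7-C5 at 1.69 Å (bond order 0.90), C6-C1 at 2.69 Å (0.03).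

What remains is whether the path holds any pause between these points, and here the blind forecast that the path would run in one stage holds: along the path the bonds change in one stage.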